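`C[B:4](C)[C@H:2]1[CH:6]=[CH:8][CH:3]=[C:1]1Br`

The bonds to be made and broken: B4-C6 has to form and B4-C2 has to break, in `C[B:4](C)[C@H:2]1[CH:6]=[CH:8][CH:3]=[C:1]1Br>>C[B:4](C)[C@@H:6]1[CH:2]=[C:1](Br)[CH:3]=[CH:8]1`. As drawn, from left to right, this step is a [1,5]-sigmatropic shift of a boryl group around a cyclopentadiene ring. Start with the reactant. Its ring holds five carbons, in the order C2, C6, C8, C3, C1, with C1 joined back to C2. C2 is the one saturated ring carbon, and it carries a hydrogen and the boryl group. B4 has three neighbours: C2 and the carbons of two methyl groups. The ring's two double bonds are C6-C8 and C3-C1. C1 bears the bromine, while C3, C8 and C6 bear one hydrogen each. C2 has two ring neighbours, then: C1 with its bromine on one side, C6 with its hydrogen on the other. The boron-bearing carbon and the bromine-bearing carbon are directly bonded in this molecule.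

The boryl group's new ring carbon is C6, the neighbour of C2 that bears hydrogen. One bond to boron forms and one breaks, and the ring's double bonds change places with them. C2-C1 rises to a double bond, and so does C8-C3. C6-C8 drops to a single bond, and so does C3-C1. The two methyl groups stay on B4, and the bromine stays on C1. In the product, C6 is the saturated ring carbon, bearing its hydrogen and the boryl group, and the new double bonds are C2-C1 and C8-C3, with C2 now the one ring carbon between the boron-bearing C6 and the bromine-bearing C1.

Gas phase, electronic energies, barriers from the reactant at its lowest located minimum; the geometries come from B3LYP-D3(BJ)/def2-SVP. At B3LYP-D3(BJ)/def2-SVP this step's barrier is 4.7 kcal/mol, at B3LYP-D3(BJ)/def2-TZVP 5.6 kcal/mol: a move by +0.9 kcal/mol. In its class, 46 steps computed alike, the same change comes to +0.7 kcal/mol in the median and to between +0.3 kcal/mol and +0.9 kcal/mol in eight of ten: this step lies at the upper edge of that span. In eight of ten or more of these steps the class's median, added to the barrier at B3LYP-D3(BJ)/def2-SVP, gave the barrier at B3LYP-D3(BJ)/def2-TZVP to within 0.4 kcal/mol: on a next step of the class computed alike allow for that much. For this step the sum is 5.4 kcal/mol and the barrier at B3LYP-D3(BJ)/def2-TZVP 5.6 kcal/mol: 0.2 kcal/mol apart, within the allowance; without the median added the miss is 0.9 kcal/mol; this step is one of the 46 steps counted.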